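Two bonds have to be made in `CC/[CH:9]=[N+:8](/C)[O-:2].CCOC[C:5]#[CH:6]>>CCOC[C:5]1=[CH:6][O:2][N:8](C)[C@@H:9]1CC`: C9-C5 and O2-C6. No bond is drawn as breaking outright. C9-N8 drops to a single bond, and C5-C6, drawn triple on the left, is drawn double on the right. C9 carries an ethyl group, N8 a methyl group, O2 the negative formal charge and N8 the positive one. C5 carries the ethoxymethyl chain and C6 a hydrogen. The new ring of the product holds five atoms: C5, C6, O2, N8 and C9.

The step drawn here, read from left to right, is a 1,3-dipolar cycloaddition of a nitrone to an alkyne.

How high is the barrier of this step, and is it one number or several? Throughout, energies are given in electronic energy at ωB97M-V/def2-TZVP//B3LYP-D3(BJ)/def2-SVP in the gas phase and a barrier is counted from the separated molecules, unless something else is named. The saddle point then has a barrier that comes to 13.6 kcal/mol in electronic energy above the separated molecules at ωB97M-V/def2-TZVP//B3LYP-D3(BJ)/def2-SVP in the gas phase.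

What does each further kind of energy make of that figure? Zero-point energy brings a barrier that comes to 14.8 kcal/mol in electronic energy with zero-point energy above the separated molecules at ωB97M-V/def2-TZVP//B3LYP-D3(BJ)/def2-SVP in the gas phase. The enthalpy of activation is the heat content of the saddle point minus that of the separated molecules, with electronic, zero-point and thermal terms and the pressure-volume term all counted. The enthalpy view shows a barrier that comes to 14.3 kcal/mol in enthalpy above the separated molecules at ωB97M-V/def2-TZVP//B3LYP-D3(BJ)/def2-SVP in the gas phase. The harmonic treatment of free energy gives a barrier that comes to 27.2 kcal/mol in free energy (harmonic, 1 atm) above the separated molecules at ωB97M-V/def2-TZVP//B3LYP-D3(BJ)/def2-SVP in the gas phase. The treatment of low modes after Grimme gives a barrier that comes to 28.3 kcal/mol in free energy (low modes after Grimme, 1 atm) above the separated molecules at ωB97M-V/def2-TZVP//B3LYP-D3(BJ)/def2-SVP in the gas phase. Changing the standard state yields a barrier that comes to 25.3 kcal/mol in free energy (harmonic, 1 M) above the separated molecules at ωB97M-V/def2-TZVP//B3LYP-D3(BJ)/def2-SVP in the gas phase and a barrier that comes to 26.4 kcal/mol in free energy (low modes after Grimme, 1 M) above the separated molecules at ωB97M-V/def2-TZVP//B3LYP-D3(BJ)/def2-SVP in the gas phase.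

Do the same structures give one barrier across levels of theory? One set of structures, the saddle point and the minima on both sides as optimised at B3LYP-D3(BJ)/def2-SVP, gives a barrier in electronic energy above the separated molecules in the gas phase of 8.4 kcal/mol at B3LYP-D3(BJ)/def2-SVP, 7.6 kcal/mol at B3LYP-D3(BJ)/6-31G(d), 7.1 kcal/mol at PBE0-D3(BJ)/def2-SVP, 15.7 kcal/mol at ωB97X-D/def2-TZVP and 13.6 kcal/mol at ωB97M-V/def2-TZVP. Taking the geometry's own level as the reference, going from B3LYP-D3(BJ)/def2-SVP to B3LYP-D3(BJ)/6-31G(d)//B3LYP-D3(BJ)/def2-SVP, in electronic energy in the gas phase, moves the barrier, counted from the separated molecules, by 0.8 kcal/mol: the two values count as about the same. Next, going from B3LYP-D3(BJ)/def2-SVP to PBE0-D3(BJ)/def2-SVP//B3LYP-D3(BJ)/def2-SVP, in electronic energy in the gas phase, lowers the barrier, counted from the separated molecules, by 1.3 kcal/mol. Then going from B3LYP-D3(BJ)/def2-SVP to ωB97X-D/def2-TZVP//B3LYP-D3(BJ)/def2-SVP, in electronic energy in the gas phase, raises the barrier, counted from the separated molecules, by 7.3 kcal/mol.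

What happens when a continuum medium surrounds the molecules? For the first solvent, the barrier, counted from the separated molecules, rises by 2.1 kcal/mol on the way from the gas phase into a conductor-like polarizable continuum model of toluene, at B3LYP-D3(BJ)/def2-SVP, in electronic energy, and the barrier, counted from the separated molecules, rises by 2.3 kcal/mol on the way from the gas phase into the SMD (solvation model based on density) continuum model of toluene, at B3LYP-D3(BJ)/def2-SVP, in electronic energy. For the second solvent, the barrier, counted from the separated molecules, rises by 3.9 kcal/mol on the way from the gas phase into a conductor-like polarizable continuum model of acetonitrile, at B3LYP-D3(BJ)/def2-SVP, in electronic energy, and the barrier, counted from the separated molecules, rises by 3.6 kcal/mol on the way from the gas phase into the SMD (solvation model based on density) continuum model of acetonitrile, at B3LYP-D3(BJ)/def2-SVP, in electronic energy.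

Where does the step lead? The step has a reaction energy of -42.5 kcal/mol in electronic energy between the minima at the two ends of the path at B3LYP-D3(BJ)/def2-SVP in the gas phase. The ring closure has a reaction energy of -44.4 kcal/mol in electronic energy between the minima at the two ends of the path at ωB97M-V/def2-TZVP//B3LYP-D3(BJ)/def2-SVP in the gas phase.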